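Which bonds change in the step `CC(=O)[N-:3][N+:4](C)=[CH2:5].C1CC1[CH:6]=[CH2:2]>>CC(=O)[N:3]1[N:4](C)[CH2:5][CH2:2][C@@H:6]1C1CC1`, how high is its barrier, and what margin goes with an estimate for a further step of its class?

N3 carries an acetyl group and a formal negative charge. Its neighbour N4 carries a methyl group and a formal positive charge, and a double bond joins N4 to C5, a methylene end. In the other molecule, C6 carries a cyclopropyl group and one hydrogen, and a double bond joins it to C2, the second methylene end. The step drawn here, read from left to right, is a 1,3-dipolar cycloaddition of an azomethine imine to an alkene. The two ends of the dipole are N3 and C5, and the two alkene carbons are C6 and C2. C5 bonds to C2, and N3 bonds to C6: two bonds form, one between two carbons and one between carbon and nitrogen. The C5-N4 double bond drops to a single bond, and the C2-C6 double bond drops to a single bond. The product holds a new five-membered ring of two neighbouring nitrogen atoms and three carbon atoms, and both nitrogen atoms are neutral as drawn. In that ring C5 and C2 are linked methylene groups, and C6, bearing N3, C2, the cyclopropyl group and one hydrogen, is a stereocentre drawn in one configuration.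

In this class two molecules meet at the saddle point; level, geometries and harmonic frequencies: B3LYP-D3(BJ)/def2-SVP; ideal gases, 298.15 K, 1 atm each; barriers count from the separated molecules. The Gibbs free energy of activation is the electronic barrier plus the changes in zero-point energy and thermal enthalpy, plus the entropy term, which is minus the temperature times the change in entropy. In electronic energy the barrier is 5.7 kcal/mol, in free energy 19.8 kcal/mol: this step's correction comes to +14.1 kcal/mol. By itself the entropy term is +13.3 kcal/mol: two molecules that moved freely are one unit at the saddle point, and that motion is now vibration. 101 steps of the class are counted: their median correction is +14.6 kcal/mol, and four of five run from +13.8 kcal/mol to +15.4 kcal/mol; this step's correction lies inside that range. To estimate a further step of this class, add 14.6 kcal/mol to its electronic barrier and expect to be within 0.8 kcal/mol, as for at least four in five counted steps. 5.7 kcal/mol plus 14.6 kcal/mol makes 20.3 kcal/mol; computed: 19.8 kcal/mol; the gap, 0.5 kcal/mol, lies inside the margin.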